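`C[C:7]#[N+:3][O-:2].O=C1C=CC(=O)[CH:5]=[C:4]1Cl`

Start with the ring of five atoms in which the bonds change: O2, N3, C7, C5 and C4. That ring of reacting atoms is what you find at the saddle point. Where do these atoms come from? Three of them, C7, N3 and O2, lie in a row in `C[C:7]#[N+:3][O-:2]`, with a methyl group on C7, a formal positive charge on N3 and a formal negative charge on O2. The other two, C5 and C4, are neighbours in the six-membered ring of `O=C1C=CC(=O)[CH:5]=[C:4]1Cl`; C4 carries the chlorine and C5 a hydrogen.

Now read the product, `C[C:7]1=[N:3][O:2][C@:4]2(Cl)C(=O)C=CC(=O)[C@H:5]12`. The bond C7-C5 forms. The bond O2-C4 forms. The bond C7-N3 is drawn triple in the starting molecule and double in the product. The bond C5-C4 drops to a single bond. The formal charges on N3 and O2 are gone, and C4 keeps its chlorine.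

What is left open? How high is the barrier of this step, and how does that number differ from one level of theory to another? One thing you need to know beforehand: the saddle point and the minima on both sides were optimised at B3LYP-D3(BJ)/def2-SVP, and every other level is a single point on those structures. A word on conventions comes next: energies are given in electronic energy at B3LYP-D3(BJ)/def2-SVP in the gas phase, unless something else is named, and a barrier is counted from the separated molecules.

How high, then? For this saddle point, the barrier in electronic energy above the separated molecules in the gas phase, always with the saddle point and the minima on both sides as optimised at B3LYP-D3(BJ)/def2-SVP, comes to 3.7 kcal/mol at B3LYP-D3(BJ)/def2-SVP, 12.4 kcal/mol at B3LYP/def2-SVP, 9.0 kcal/mol at M06-2X/6-311+G(d,p), 8.5 kcal/mol at ωB97M-V/def2-TZVP and 11.6 kcal/mol at ωB97X-D/def2-TZVP.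

And what does the step release? The geometry's own level yields a reaction energy in electronic energy between the separate, relaxed molecules of the two sides at B3LYP-D3(BJ)/def2-SVP in the gas phase that comes to -36.2 kcal/mol. The same calculation with the dispersion term left out has a reaction energy in electronic energy between the separate, relaxed molecules of the two sides at B3LYP/def2-SVP//B3LYP-D3(BJ)/def2-SVP in the gas phase that comes to -28.5 kcal/mol. Next in the list you meet a reaction energy in electronic energy between the separate, relaxed molecules of the two sides at M06-2X/6-311+G(d,p)//B3LYP-D3(BJ)/def2-SVP in the gas phase that comes to -42.2 kcal/mol. After that stands a reaction energy in electronic energy between the separate, relaxed molecules of the two sides at ωB97M-V/def2-TZVP//B3LYP-D3(BJ)/def2-SVP in the gas phase that comes to -43.7 kcal/mol. The list closes with a reaction energy in electronic energy between the separate, relaxed molecules of the two sides at ωB97X-D/def2-TZVP//B3LYP-D3(BJ)/def2-SVP in the gas phase that comes to -37.6 kcal/mol.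

Now set each barrier against that of the geometry's own level, in the same order. What does the dispersion term do by itself? Here the answer is direct: at B3LYP-D3(BJ)/def2-SVP, in electronic energy, the D3(BJ) dispersion term lowers the barrier, counted from the separated molecules, by 8.7 kcal/mol. Turn to the next level and you read that in electronic energy in the gas phase, the change from B3LYP-D3(BJ)/def2-SVP to M06-2X/6-311+G(d,p)//B3LYP-D3(BJ)/def2-SVP raises the barrier, counted from the separated molecules, by 5.4 kcal/mol. For the level after it, in electronic energy in the gas phase, the change from B3LYP-D3(BJ)/def2-SVP to ωB97M-V/def2-TZVP//B3LYP-D3(BJ)/def2-SVP raises the barrier, counted from the separated molecules, by 4.8 kcal/mol. And for the remaining one, in electronic energy in the gas phase, the change from B3LYP-D3(BJ)/def2-SVP to ωB97X-D/def2-TZVP//B3LYP-D3(BJ)/def2-SVP raises the barrier, counted from the separated molecules, by 7.9 kcal/mol.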